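`CC(=O)[N-:2][N+:6](C)=[CH2:1].CNC(=O)[CH:8]=[CH2:7]`

C1-C7 forms, N2-C8 forms, C1-N6 drops to a single bond, and C7-C8 drops to a single bond. Two new bonds, then, and no bond breaks outright. The nitrogen-nitrogen bond stays in place throughout.

One reactant is `CC(=O)[N-:2][N+:6](C)=[CH2:1]`. C1 is a methylene end double-bonded to N6, N6 carries a methyl group and a formal plus charge, and N2 carries the acetyl group and a formal minus charge. The other reactant is `CNC(=O)[CH:8]=[CH2:7]`. C7 is its methylene end and C8 carries the methylamide group. In the product, C1 is joined to C7 and N2 to C8, so a ring closes. The ring of `CNC(=O)[C@H:8]1[CH2:7][CH2:1][N:6](C)[N:2]1C(C)=O` has five atoms: C1, C7, C8, N2 and N6.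

The transition state for this step is exo, with the amide carbonyl group on C8 s-trans to the C7-C8 double bond. The saddle point and the minima on both sides were optimised at B3LYP-D3(BJ)/def2-SVP, and every other level in these notes is a single point on those structures. How high is the barrier at the level of the optimisation? What does each single point give for this one saddle point? By how much do the numbers differ from level to level?

The level is B3LYP-D3(BJ)/def2-SVP in the gas phase and the energies are given in electronic energy, unless something else is named; a barrier is counted from the separated molecules. The calculation puts the step at a 2.7 kcal/mol barrier in electronic energy above the separated molecules at B3LYP-D3(BJ)/def2-SVP in the gas phase. The single point with the other basis set yields a 2.3 kcal/mol barrier in electronic energy above the separated molecules at B3LYP-D3(BJ)/6-31G(d)//B3LYP-D3(BJ)/def2-SVP in the gas phase. With functional and basis set both changed, the calculation arrives at a 9.3 kcal/mol barrier in electronic energy above the separated molecules at ωB97X-D/def2-TZVP//B3LYP-D3(BJ)/def2-SVP in the gas phase.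

Now the product side of the step, in the same order of levels. The optimised minima have a reaction energy of -55.3 kcal/mol in electronic energy between the separate, relaxed molecules of the two sides at B3LYP-D3(BJ)/def2-SVP in the gas phase. The other basis set yields a reaction energy of -54.9 kcal/mol in electronic energy between the separate, relaxed molecules of the two sides at B3LYP-D3(BJ)/6-31G(d)//B3LYP-D3(BJ)/def2-SVP in the gas phase. The last single point gives a reaction energy of -54.8 kcal/mol in electronic energy between the separate, relaxed molecules of the two sides at ωB97X-D/def2-TZVP//B3LYP-D3(BJ)/def2-SVP in the gas phase.

Back to the barrier, with each single point set beside the level of the optimisation. The basis set comes up again here: set against B3LYP-D3(BJ)/def2-SVP, B3LYP-D3(BJ)/6-31G(d)//B3LYP-D3(BJ)/def2-SVP moves the barrier, counted from the separated molecules, by 0.4 kcal/mol, which counts as about the same, both in electronic energy in the gas phase. Then the change of functional and basis set: set against B3LYP-D3(BJ)/def2-SVP, ωB97X-D/def2-TZVP//B3LYP-D3(BJ)/def2-SVP raises the barrier, counted from the separated molecules, by 6.6 kcal/mol, both in electronic energy in the gas phase.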